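Which bonds are made and which are given up in `C[C:1](C)=[C:3]=O.C[Si](C)(C)[C:6]#[CH:4]>>C[Si](C)(C)[C:6]1=[CH:4][C:3](=O)[C:1]1(C)C`, and what does each side of this step consist of?

As drawn, from left to right, this step is a [2+2] cycloaddition of a ketene with an alkyne to a cyclobutenone.

Two bonds have to be made: C1-C6 and C3-C4. No drawn bond breaks outright. The C1-C3 double bond drops to a single bond, and the C4-C6 triple bond drops to a double bond.

The reactant side has two molecules. One is the ketene `C[C:1](C)=[C:3]=O`, in which C1 carries two methyl groups and C3, the central carbon of the pair of adjacent double bonds, carries the oxygen. The other is the alkyne `[CH:4]#[C:6][Si](C)(C)C`, whose C6 carries a trimethylsilyl group and whose C4 carries a hydrogen.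

The product side has one molecule, the cyclobutenone `C[C:1]1(C)[C:3](=O)[CH:4]=[C:6]1[Si](C)(C)C`, built on a ring of four carbons. The new C1-C6 bond joins the carbon with the two methyl groups to the carbon with the silyl group, and the new C3-C4 bond joins the carbonyl carbon to the carbon with the hydrogen. C1 is now a quaternary ring carbon, C3 is a ketone carbon, and the double bond of the ring lies between C4 and C6.

In this class two molecules become one; the geometries, the harmonic frequencies and the energies all come from one level, B3LYP-D3(BJ)/def2-SVP in the gas phase; each reaction energy is the difference between the separate, relaxed molecules of the two sides: what the product side has, less what the reactant side has; each species counts as an ideal gas at 1 atm, 298.15 K. A correction of +15.4 kcal/mol leads from this step's reaction energy of -39.9 kcal/mol in electronic energy to -24.5 kcal/mol in free energy. The entropy term alone comes to +12.7 kcal/mol: the product is one molecule where two moved and turned freely, and that motion is now vibration; the rest of the correction, +2.7 kcal/mol, is zero-point energy and thermal enthalpy. Leaving the class aside and counting all 22,021 computed steps in which two molecules become one, none larger than 28 non-hydrogen atoms, the middle one of the corrections is +18.1 kcal/mol; four in five stay between +16.1 kcal/mol and +19.7 kcal/mol; for a step whose class is not counted, that gives: electronic reaction energy plus 18.1 kcal/mol, margin 2.0 kcal/mol. That count is mostly of cycloadditions, though, and a whole class of any kind can lie outside its margin, often at about 15 kcal/mol. In this class by itself 76 steps are counted: a median correction of +15.9 kcal/mol, with four in five from +15.0 kcal/mol to +17.3 kcal/mol; this step's own correction lies inside that range. The class's rule gives a further step's reaction energy in free energy as its electronic reaction energy plus 15.9 kcal/mol, give or take 1.4 kcal/mol, that range's farthest reach from its median; a margin here is on the correction alone, not on the reaction energy's own accuracy. For this step the coarser estimate is -21.8 kcal/mol, the computed value -24.5 kcal/mol: 2.7 kcal/mol away, outside the coarser rule's margin of 2.0 kcal/mol. The class's rule yields -39.9 kcal/mol plus 15.9 kcal/mol, that is -24.0 kcal/mol, and leaves 0.5 kcal/mol to the computed -24.5 kcal/mol: inside the class's margin of 1.4 kcal/mol; the nearer estimate is the class's.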